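Begin at the reactant end of the path, before any bond has started to change. Take a look at the whole reaction, with its reacting atoms labelled: `C[Si](C)(C)C/[CH:9]=[CH:2]/[CH2:3][S@:5](C)=[O:7]>>C[Si](C)(C)C[C@@H:9]([O:7][S:5]C)[CH:2]=[CH2:3]`.

The step drawn here, read from left to right, is a [2,3]-sigmatropic rearrangement of an allylic sulfoxide or selenoxide (the Mislow-Evans type).

What do you have on the left? The reactant is `C[S@:5](=[O:7])[CH2:3]/[CH:2]=[CH:9]/C[Si](C)(C)C`, and you can read it outward from the sulfur. S5 carries three groups as drawn: a methyl group, the oxygen O7 through a double bond, and the methylene carbon C3. S5 is also a stereocentre in this drawing. C3 is bonded to C2, and C2 is joined to C9 by a double bond, drawn trans. So the five labelled atoms make a chain: O7, S5, C3, C2, C9.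

What sits at the far end of that chain? C9 bears one hydrogen and a trimethylsilylmethyl group, which is a methylene carbon bonded to a silicon atom with three methyl groups on it. C2 bears one hydrogen, and C3 bears two. The silicon therefore stands two bonds away from C9, and the methylene carbon between them is the direct neighbour of the reacting atom.

And on the right? The product is `[CH2:3]=[CH:2][C@@H:9](C[Si](C)(C)C)[O:7][S:5]C`, a sulfenate ester. Now O7 stands between C9 and S5, with a single bond to each, and S5 keeps its methyl group.

Which bonds have to change to get from one structure to the other? Walk along the chain. C9-O7 forms, joining the two ends of the chain. C3-S5 breaks, and this sets the sulfur free from the carbon skeleton at that point. C2-C3 rises to a double bond. C9-C2 drops to a single bond, and so does S5-O7. That makes one bond formed, one bond broken and three bonds that change their order.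

What has become of the carbons? C3 is now the terminal methylene of a vinyl group, and that vinyl group hangs on C9. C9 now carries four different groups: hydrogen, O7, C2 and the trimethylsilylmethyl group. The stereo mark on S5 in the reactant has given way to a stereo mark on C9 in the product.

How far a bond has come means the share that it has made of its change in Wiberg bond order between the path's two ends; energies are electronic, at B3LYP-D3(BJ)/def2-SVP, in the gas phase, counted from the minimum at the reactant end of the path. 13.5 kcal/mol is the barrier, -5.4 kcal/mol the reaction energy. The saddle point in numbers: C9-O7 2.06 Å (bond order 0.36) and C3-S5 2.55 Å (bond order 0.30). There the two forming and breaking bonds have come 50% of their way on the mean; in its class, 43 steps computed alike, the median is 45% and eight of ten lie between 39% and 48%: this step lies over the upper end of that span. These steps split at their median reaction energy, -10.6 kcal/mol: the more downhill half has its saddle points at a median of 42%, the other half at 47%: in this class the bonds have come less far at the saddle points of the more downhill steps; this step is of the less downhill half. Its class beside two others computed alike, in the order of their median reaction energies; each gives that median and the median of how far the bonds have come at the saddle points: an allylboration of an aldehyde, 88 steps: -35.9 kcal/mol, 38%; this step's class, 43 steps: -10.6 kcal/mol, 45%; a [2+2] cycloreversion of a beta-lactone to a ketene and a carbonyl compound, 164 steps: +25.2 kcal/mol, 62%. A next step of this step's class has 6 points to allow for around the class's median: eight of ten or more of its steps keep within that; less far the more downhill that next step is. A basis as small as def2-SVP describes oxidised sulfur poorly. With the geometries unchanged, a better level, ωB97M-V/def2-TZVP, gives this step a barrier of 25.8 kcal/mol and a reaction energy of +2.5 kcal/mol. In electronic energy the step is therefore uphill, not downhill. At ωB97M-V/def2-TZVP the median reaction energy for this step's class would be about -2 kcal/mol in place of -10.6 kcal/mol. By experiment, the equilibrium between an allylic sulfoxide and its sulfenate usually lies on the side of the sulfoxide.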